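Take the drawing first, since it is the one thing here that needs no calculation. The trifluoromethyl member runs as `FC(F)(F)[C:3]([CH:8]=[CH2:9])=[CH2:5].Fc1ccc(C[CH:2]=[O:4])cc1>>Fc1ccc(C[C@@H:2]2[CH2:9][CH:8]=[C:3](C(F)(F)F)[CH2:5][O:4]2)cc1`. In the bromo member the diene is `[CH2:9]=[CH:8][C:3](=[CH2:5])Br`, and the aldehyde `O=CCc1ccc(F)cc1` stays the same. The one thing altered is the group on C3: a trifluoromethyl group in one member, a bromine atom in the other.

What does the drawing tell about that position? Two bonds form, C9-C2 and C5-O4, and they close a ring of six atoms. Neither new bond ends at C3. C3 is bonded to C5, which gains the bond to O4, and to C8, which is bonded to C9. The varied group therefore stands next to a reacting atom. Does a group in that position matter to the barrier, and in which direction?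

The forecaster reasoned that the diene would supply electron density to the carbonyl carbon C2. The forecaster pictured positive character building across C8, C3 and C5, with C3 at its centre. A trifluoromethyl group was expected to withdraw density from the diene and to destabilise that charge. The forecaster thought bromine would also withdraw density but would partly stabilise the charge through its lone pairs; the second idea is mistaken, since such an allyl unit carries its charge on the ends, C8 and C5, and not on C3, which bears the bromine. The forecaster concluded that the bromo member should have the lower barrier, and it expected a real gap between the two.

What follows is electronic energy at ωB97M-V/def2-TZVP on geometries from B3LYP-D3(BJ)/def2-SVP in the gas phase, with each barrier counted from the separated molecules, wherever nothing else is named. The members are compared by their exo transition states, and the endo ones are left out. The blind forecast that the bromo member would have the lower barrier does not hold: the barrier in electronic energy above the separated molecules at ωB97M-V/def2-TZVP//B3LYP-D3(BJ)/def2-SVP in the gas phase for the trifluoromethyl member, 23.0 kcal/mol, is lower than that for the bromo member, 25.8 kcal/mol. What has to be known next is the size of the effect: the barrier in electronic energy above the separated molecules at ωB97M-V/def2-TZVP//B3LYP-D3(BJ)/def2-SVP in the gas phase of the trifluoromethyl member lies 2.8 kcal/mol below that of the bromo member. On that gap, the blind forecast of 2.5 kcal/mol for the gap by which the bromo member would lie below the other, both barriers taken in electronic energy above the separated molecules at ωB97M-V/def2-TZVP//B3LYP-D3(BJ)/def2-SVP in the gas phase, came out 5.3 kcal/mol too large.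

What do the two transition states look like? The group stands next to C5. The bond to ask about next is C5-O4. How long is it in each member? The trifluoromethyl member has C5-O4 at 1.99 Å at the transition state of the trifluoromethyl member, and the bromo member has C5-O4 at 2.02 Å at the transition state of the bromo member.

What of C9-C2, and how far have the bonds come? That question needs a convention: bond orders are Wiberg bond orders in the IAO basis, at B3LYP-D3(BJ)/def2-SVP. The two members are about the same in the C9-C2 distance, the mean share of their change in bond order that the two forming bonds have made and the synchronicity, all at the transition state.

Where does each saddle point stand on its path? The transition state is central in both members.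

Where does the step end? The reaction energy in electronic energy between the separate, relaxed molecules of the two sides at ωB97M-V/def2-TZVP//B3LYP-D3(BJ)/def2-SVP in the gas phase for the trifluoromethyl member, -30.9 kcal/mol, is lower than that for the bromo member, -29.4 kcal/mol.

One doubt remains: how far does the effect hang on the level of theory? The barrier in electronic energy above the separated molecules at B3LYP-D3(BJ)/def2-SVP in the gas phase for the trifluoromethyl member, 17.1 kcal/mol, is lower than that for the bromo member, 19.5 kcal/mol.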